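Notes to self, reading `C[N+:2](C)(C)[N-:3][C:1](=[O:9])[CH:8]1CCC1>>C[N:2](C)C.C1C[CH:8]([N:3]=[C:1]=[O:9])C1` straight from the drawing. On the reactant side, N2 carries three methyl groups and a formal plus charge. It is bonded to N3, which carries a formal minus charge. N3 has one further neighbour, the acyl carbon C1. C1 is double-bonded to O9 and single-bonded to C8. C8 is a ring carbon with one hydrogen and two methylene neighbours. The carbon ring in the reactant has four members.

As drawn, from left to right, this step is a Curtius-type rearrangement of an N-acyl aminimide, the carbon group passing from the acyl carbon to nitrogen as the tertiary amine leaves.

Two bonds break and one forms. N3-N2 breaks, and N2 departs with its three methyl groups as the neutral amine `CN(C)C`, its formal plus charge gone. C8-C1 breaks, and C8-N3 forms in the same step. C1-N3 rises to a double bond. The other product, `[O:9]=[C:1]=[N:3][CH:8]1CCC1`, has an isocyanate group on C8: N3 is now neutral, with C8 and C1 as its two neighbours, and C1 has N3 and O9 as its two neighbours, with a double bond to each.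

Harmonic frequencies, geometries and energies all come from B3LYP-D3(BJ)/def2-SVP; an ideal gas, 1 atm, 298.15 K; both barriers are heights above the reactant at its lowest located minimum; throughout this class one molecule passes through the saddle point. The Gibbs free energy of activation is the electronic barrier plus the changes in zero-point energy and thermal enthalpy, plus the entropy term, which is minus the temperature times the change in entropy. This step's barrier: 31.5 kcal/mol in electronic energy, 25.7 kcal/mol in free energy; the correction is -5.8 kcal/mol. The median of the corrections over 33 counted steps of this class is -5.8 kcal/mol; between -6.1 kcal/mol and -5.3 kcal/mol lie four of five; the step told here lies inside that range. An estimate for a further step of the class: its electronic barrier with 5.8 kcal/mol taken off, give or take 0.5 kcal/mol; at least four counted steps in five bear that out. Applied here the rule yields 25.7 kcal/mol, the calculation 25.7 kcal/mol; that leaves 0.0 kcal/mol, which is inside the margin.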